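What does `N#Cc1cccc([C:2]#[N+:7][O-:6])c1` do with `CO[C:9]#[C:4]C`, and which atom ends up on which carbon of the triple bond?

Let us start from what you can read off the drawing, with the same two starting structures for everything that comes. In the molecule with the benzene ring, C2 carries that ring and is triply bonded to N7. N7 has a formal positive charge, and O6, bonded to N7, has a formal negative charge. That gives a chain of three atoms with two ends, C2 and O6. In the other molecule, C9 and C4 are the two carbons of the triple bond: C9 bears the methoxy group and C4 bears the methyl group. Each end of the chain can meet either carbon, so there are two ways to close a ring, and they differ in which carbon goes where.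

On the methoxy-bearing carbon at carbon path, C2 bonds to C9 and O6 bonds to C4: `N#Cc1cccc([C:2]#[N+:7][O-:6])c1.CO[C:9]#[C:4]C>>CO[c:9]1[c:2](-c2cccc(C#N)c2)[n:7][o:6][c:4]1C`. On the methoxy-bearing carbon at oxygen path, C2 bonds to C4 and O6 bonds to C9: `N#Cc1cccc([C:2]#[N+:7][O-:6])c1.CO[C:9]#[C:4]C>>CO[c:9]1[o:6][n:7][c:2](-c2cccc(C#N)c2)[c:4]1C`. In each case two bonds form and a ring of five atoms results. In the product `CO[c:9]1[c:2](-c2cccc(C#N)c2)[n:7][o:6][c:4]1C` the methoxy-bearing carbon is bonded to C2; in `CO[c:9]1[o:6][n:7][c:2](-c2cccc(C#N)c2)[c:4]1C` it is bonded to O6.

Three questions stay open. How far apart are the reacting atoms at each transition state? What barrier does each path have? And where do the two transition states differ?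

Before we look, one matter of terms: by bond order is meant the Wiberg bond order in the IAO basis, by charge the IAO charge, at B3LYP-D3(BJ)/def2-SVP.

The reacting atoms form a ring of five atoms at each saddle point. Now the distances between the atoms that are about to bond. One saddle point has C2-C9 at 2.25 Å and O6-C4 at 2.38 Å at the transition state of the methoxy-bearing carbon at carbon path. The other has C2-C4 at 2.20 Å and O6-C9 at 2.59 Å at the transition state of the methoxy-bearing carbon at oxygen path. How far along the path do these two structures stand? The transition state is early in both paths.

Now for the barriers. For what comes here, the level is ωB97M-V/def2-TZVP//B3LYP-D3(BJ)/def2-SVP in the gas phase, the energies are given in electronic energy and a barrier is counted from the separated molecules, unless something else is named. Each path has its barrier: the barrier in electronic energy above the separated molecules at ωB97M-V/def2-TZVP//B3LYP-D3(BJ)/def2-SVP in the gas phase on the methoxy-bearing carbon at carbon path, 15.0 kcal/mol, and that on the methoxy-bearing carbon at oxygen path, 15.2 kcal/mol, are about the same. How wide is the gap between them? The barrier in electronic energy above the separated molecules at ωB97M-V/def2-TZVP//B3LYP-D3(BJ)/def2-SVP in the gas phase of the methoxy-bearing carbon at oxygen path and that of the methoxy-bearing carbon at carbon path lie 0.2 kcal/mol apart, which counts as about the same. For the verdict, the methoxy-bearing carbon at carbon path and the methoxy-bearing carbon at oxygen path lie too close to name a winner.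

You can still ask where the two transition states differ, one atom at a time. Start with C2, the carbon that carries the benzene ring. The charge on C2 at the transition state of the methoxy-bearing carbon at carbon path, 0.03 e, and that at the transition state of the methoxy-bearing carbon at oxygen path, 0.02 e, are about the same. Then O6, the atom with the formal negative charge in the drawing. The charge on O6 at the transition state of the methoxy-bearing carbon at carbon path, -0.29 e, is more positive than that at the transition state of the methoxy-bearing carbon at oxygen path, -0.37 e. For the two carbons of the triple bond, the calculation places C9 with a charge of 0.08 e at the transition state of the methoxy-bearing carbon at carbon path and C4 with a charge of -0.08 e. The rival saddle point holds C9 with a charge of 0.17 e at the transition state of the methoxy-bearing carbon at oxygen path and C4 with a charge of -0.15 e.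

Last, the two products. The reaction energy in electronic energy between the separate, relaxed molecules of the two sides at ωB97M-V/def2-TZVP//B3LYP-D3(BJ)/def2-SVP in the gas phase on the methoxy-bearing carbon at carbon path, -90.8 kcal/mol, is higher than that on the methoxy-bearing carbon at oxygen path, -94.9 kcal/mol. Beside the first pair of barriers stands a second one: the barrier in electronic energy above the separated molecules at B3LYP-D3(BJ)/def2-SVP in the gas phase on the methoxy-bearing carbon at carbon path, 10.3 kcal/mol, and that on the methoxy-bearing carbon at oxygen path, 10.4 kcal/mol, are about the same.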